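One bond has to be broken in `CC(C)(C)[C@@H:6]1[CH2:4][c:8]2[cH:5][cH:3][cH:9][cH:1][c:7]21>>CC(C)(C)/[CH:6]=[c:7]1/[c:8](=[CH2:4])[cH:5][cH:3][cH:9][cH:1]1`, namely C6-C4, and no bond is made between atoms that were unbonded. C6 and C4 are the two saturated carbons of the four-membered ring of the reactant, a benzocyclobutene. C6 carries a hydrogen and the tert-butyl group, C4 is a methylene, and the four-membered ring is closed through C8 and C7, two neighbouring carbons of the benzene ring. Once C6-C4 is broken, the four-membered ring is open, and the skeleton is one six-membered ring with two exocyclic carbons on neighbouring ring positions. Each exocyclic carbon now needs a double bond to the ring atom that holds it. C6-C7 rises to a double bond. C8-C4 rises to a double bond. C7 and C8 then each carry an exocyclic double bond, and the ring bond between them, C8-C7, drops to a single bond. The remaining bonds of the six-membered ring have to rearrange as well: C1-C7 drops to a single bond, C8-C5 drops to a single bond, C3-C9 drops to a single bond, C5-C3 rises to a double bond and C9-C1 rises to a double bond. The product is an ortho-quinodimethane with two exocyclic and two ring double bonds, and the benzene ring of the reactant is gone. No hydrogen changes its carbon, and the tert-butyl group stays on C6. C6 is the one stereocentre of the reactant, and the product has none. As drawn, the new double bond C6-C7 has the tert-butyl group cis to C1 and trans to C8. How high is the saddle point between these two structures?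

Energies are electronic, at B3LYP-D3(BJ)/def2-SVP; the barrier is counted from the minimum at the reactant end of the path; each number in a solvent rests on single points at the gas-phase geometries and is set against the gas phase; 0.5 kcal/mol or less counts as about the same. The calculation finds a barrier of 40.3 kcal/mol in the gas phase for this ring opening. In the conductor-like model acetonitrile lowers the barrier by 0.5 kcal/mol and toluene lowers it by 0.3 kcal/mol: both count as about the same as in the gas phase. In SMD acetonitrile leaves the barrier unchanged to the tenth of a kcal/mol and toluene raises it by 0.4 kcal/mol: both count as about the same as in the gas phase. Between the conductor-like model and SMD the barrier differs most for toluene: by 0.7 kcal/mol, SMD's being the higher. Charges are IAO charges. The labelled atoms are the six carbons of the six-membered ring, C1, C3, C5, C7, C8 and C9, plus the methylene carbon C4 and the carbon C6 that bears the tert-butyl group, and the bonds that change at them are these: C6-C4 breaks; C6-C7, C8-C4, C5-C3 and C9-C1 gain double-bond character; C8-C7, C1-C7, C8-C5 and C3-C9 drop to single bonds. The labelled atoms bear about as much charge, whatever its sign, at the transition state as at the reactant end of the path. Take 100 steps computed alike whose labelled atoms bear about as much charge, signs aside, at the transition state: acetonitrile in the conductor-like model lowers the barrier in 48 of them, leaves it about the same in 35 and raises it in 17; this step is among the 35 with about the same barrier; in SMD acetonitrile leaves this step's barrier about the same.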